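`CC(C)O[C@@H:9]1[C:1](C)=[CH:7][S:2]1>>CC(C)O/[CH:9]=[C:1](\C)[CH:7]=[S:2]`

`C[C:1]1=[CH:7][S:2][C@H:9]1c1ccccn1>>C/[C:1]([CH:7]=[S:2])=[CH:9]\c1ccccn1`

The two reactions shown share their class: either one, taken from left to right as drawn, is a four-electron ring opening of a 2H-thiete.

The single change between the two reactions is the group on C9: the isopropoxy member carries an isopropoxy group there, bonded through its oxygen, and the 2-pyridyl member carries a 2-pyridyl group, bonded through the ring carbon next to the pyridine nitrogen. The left-hand side of each member is a four-membered ring of three carbons and one sulfur, with one carbon-carbon double bond and a methyl group on one of the two doubly bonded carbons. Going round that ring, S2 is bonded to C7 and C9, and C1 is bonded to C7 and C9, with the double bond between C1 and C7. The right-hand side of each member is an open chain, running from S2 through C7 and C1 to C9. In both members S2-C9 breaks, and no new pair of atoms is joined. C1-C9 rises to a double bond, S2-C7 rises to a double bond, and C7-C1 drops to a single bond. The changed group sits directly on C9, an atom whose bonds change, on both sides: on the left C9 is the ring atom bonded to S2, and on the right it is the chain end, double-bonded to C1.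

Only the kind of energy changes; level and medium stay B3LYP-D3(BJ)/def2-SVP and the gas phase; the same structures, optimised at B3LYP-D3(BJ)/def2-SVP, are used for both kinds of energy, and the harmonic frequencies come from that level; right-hand side less left-hand side, taken between the reactant and the product, each at its lowest located minimum: that is either member's reaction energy; reaction energies are ranked with their signs, the more negative being the lower, and not ranked at 1.0 kcal/mol or less apart; free energy is meant at 298.15 K, with each molecule as an ideal gas at 1 atm.

The isopropoxy member has a reaction energy of -15.8 kcal/mol in electronic energy, the 2-pyridyl member one of -11.1 kcal/mol; the isopropoxy member's reaction energy is the lower of the two, by 4.7 kcal/mol.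

Taken in free energy, the reaction energy is -16.5 kcal/mol in the isopropoxy member's case and -11.1 kcal/mol in the 2-pyridyl member's; the difference comes to 5.4 kcal/mol, and the lower value belongs to the isopropoxy member.

The difference, the 2-pyridyl member's reaction energy less the isopropoxy member's, is what a formal exchange would cost or give: the 2-pyridyl member's reaction forwards together with the isopropoxy member's backwards.

As the kind of energy changes, the isopropoxy member's reaction energy shifts by -0.7 kcal/mol, the 2-pyridyl member's by 0.0 kcal/mol: the difference goes from +4.7 kcal/mol to +5.4 kcal/mol, a change of 0.7 kcal/mol.

Within the class (87 counted pairs from 82 reactions), this change of the kind of energy shifts a reaction energy by 0.7 kcal/mol and the difference within a pair by 0.3 kcal/mol, median sizes; in eight pairs out of ten the difference changes by at most 0.7 kcal/mol; of 64 pairs with a lower member in electronic energy, that member is still the lower in free energy in 63, the other one in none, and the call is too close in 1; the pairs counted for the class include this pair.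

For a pair of the class that was not counted, take the difference as it stands in electronic energy and use that value in free energy: eight pairs out of ten stay within 0.7 kcal/mol; in 63 of the 64 ranked pairs the lower member stays the same; one reaction energy alone shifts by 0.7 kcal/mol in the median, at least double the 0.3 kcal/mol of a difference; the 0.7 kcal/mol reflects how the differences scatter, not how accurate the harmonic treatment is.

In this pair the difference changes by 0.7 kcal/mol, within the rule's 0.7 kcal/mol; the isopropoxy member stays the lower member, in electronic energy and in free energy.

How often such an estimate holds was counted on some computed cases of the class; for further cases it may hold less often.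

On the same geometries the more reliable ωB97M-V/def2-TZVP gives electronic reaction energies of -9.6 kcal/mol for the isopropoxy member and -3.0 kcal/mol for the 2-pyridyl member.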